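How far does the barrier of the step drawn below differ from one level of theory to another?

In `CC(C)(C)[C:1]#[N+:3][CH2-:4]` a tert-butyl group sits on C1, the carbon triply bonded to N3. N3 carries the formal positive charge, and its other neighbour, the methylene end C4, carries the formal negative charge. In `C[C:7]#[CH:8]` a methyl group sits on C7, and C8 bears one hydrogen. The product side is `CC(C)(C)[C:1]1=[N:3][CH2:4][CH:8]=[C:7]1C`. As drawn, from left to right, this step is a 1,3-dipolar cycloaddition of a nitrile ylide to an alkyne. Two bonds form, C1-C7 and C4-C8, and the drawn product has a five-membered ring of C1, N3, C4, C8 and C7. C7-C8, triple in the alkyne, is drawn double in the product, and so is C1-N3, triple in the nitrile ylide.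

The saddle point and the minima on both sides were optimised at B3LYP-D3(BJ)/def2-SVP. Each other level is a single point on those geometries. What happens to the barrier at B3LYP/def2-SVP, and what happens at ωB97M-V/def2-TZVP? How high is the barrier at each level? And what is the reaction energy at each?

The setting, unless another is named: electronic energy, B3LYP-D3(BJ)/def2-SVP, the gas phase, with a barrier measured from the separated molecules. The first single point keeps the basis set of the optimisation. With B3LYP-D3(BJ)/def2-SVP as the reference, B3LYP/def2-SVP//B3LYP-D3(BJ)/def2-SVP gives a barrier, counted from the separated molecules, that is 6.1 kcal/mol higher, in electronic energy in the gas phase. The second single point uses another functional and another basis set. With B3LYP-D3(BJ)/def2-SVP as the reference, ωB97M-V/def2-TZVP//B3LYP-D3(BJ)/def2-SVP gives a barrier, counted from the separated molecules, that is 2.5 kcal/mol higher, in electronic energy in the gas phase.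

Now the barriers themselves. In the calculation, the barrier in electronic energy above the separated molecules in the gas phase, always with the saddle point and the minima on both sides as optimised at B3LYP-D3(BJ)/def2-SVP, comes to 6.8 kcal/mol at B3LYP-D3(BJ)/def2-SVP, 12.9 kcal/mol at B3LYP/def2-SVP and 9.3 kcal/mol at ωB97M-V/def2-TZVP.

What of the reaction energy, from the two reactants to the ring? The level of the optimisation yields a -90.2 kcal/mol reaction energy in electronic energy between the separate, relaxed molecules of the two sides at B3LYP-D3(BJ)/def2-SVP in the gas phase. The single points give a -82.7 kcal/mol reaction energy in electronic energy between the separate, relaxed molecules of the two sides at B3LYP/def2-SVP//B3LYP-D3(BJ)/def2-SVP in the gas phase, and then a -93.4 kcal/mol reaction energy in electronic energy between the separate, relaxed molecules of the two sides at ωB97M-V/def2-TZVP//B3LYP-D3(BJ)/def2-SVP in the gas phase.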